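Exam question: for the step `Fc1ccccc1[C:3]#[N+:6][S-:2].O=C[CH:1]=[CH2:5]>>O=C[C@H:1]1[S:2][N:6]=[C:3](c2ccccc2F)[CH2:5]1`, which bonds change, and how high is its barrier?

Two bonds have to be made, C3-C5 and S2-C1. C3-N6 drops to a double bond from the triple bond drawn in the reactant, and C5-C1 drops to a single bond. Nothing in the drawn structures breaks outright.

Now the reactants, atom by atom. One partner is a chain of three atoms. C3 carries the ortho-fluorophenyl ring and is triple-bonded to N6; N6 bears a formal plus charge and is joined to S2, which bears a formal minus charge. The other partner is an unsaturated aldehyde: C1 is doubly bonded to C5, C5 is a methylene end, and C1 carries the aldehyde group. The ends of the chain, C3 and S2, are the atoms that take up new partners, and C1 and C5 are the atoms that receive them. The pairing as drawn puts S2 on C1, the carbon bearing the aldehyde group, and C3 on C5, the methylene end. N6, the middle atom of the chain, takes on no new partner.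

The product as drawn holds a five-membered ring. Going round it, the ring reads S2, N6, C3, C5, C1 and back to S2. The formal charges are gone: N6 is a neutral ring nitrogen with a double bond to C3, and S2 is a neutral sulfur with two single bonds. C1 now carries hydrogen, the aldehyde group, S2 and C5, and the product is drawn with one configuration at it. At the saddle point between the two sides, the aldehyde carbonyl group is s-cis to the reacting C5-C1 double bond.

That leaves the height of the barrier. Energies are electronic, at B3LYP-D3(BJ)/def2-SVP; the barrier is counted from the complex of the two partners; each number in a solvent rests on single points at the gas-phase geometries and is set against the gas phase; 0.5 kcal/mol or less counts as about the same. For this step the calculation finds a barrier of 10.5 kcal/mol in the gas phase. The aldehyde group stands on C1 in the reactant and in the product as drawn. The conductor-like model lowers the barrier by 1.5 kcal/mol in acetonitrile and lowers it by 0.8 kcal/mol in toluene. The fluorine stays on its ring carbon on both sides of the arrow, next to the carbon bound to C3. SMD lowers the barrier by 1.7 kcal/mol in acetonitrile and lowers it by 0.8 kcal/mol in toluene. Which of the two continuum models is used, the conductor-like one or SMD, moves the barrier by no more than 0.5 kcal/mol for either solvent. The charges are IAO charges. The labelled atoms are C1 and C5 of the carbon-carbon double bond and C3, N6 and S2 of the chain; at them C3-C5 and S2-C1 form, C3-N6 drops to a double bond and C5-C1 drops to a single bond. At the transition state the labelled atoms bear 0.11 e more charge, signs aside, than at the reactant end of the path. Take 100 steps computed alike whose labelled atoms bear over 0.10 e more charge, signs aside, at the transition state: acetonitrile in the conductor-like model lowers the barrier in 64 of them, leaves it about the same in 20 and raises it in 16; this step is among the 64 with the lower barrier; in SMD acetonitrile lowers this step's barrier.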